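`C1CO[B:7]([CH2:4][C:8]#[C:1]C2CC2)O1.C[CH:3]=[O:6]`

The bonds to be made are C1-C3 and B7-O6, and the bond to be broken is C4-B7, in the reaction `C1CO[B:7]([CH2:4][C:8]#[C:1]C2CC2)O1.C[CH:3]=[O:6]>>C[C@H:3]([C:1](C1CC1)=[C:8]=[CH2:4])[O:6][B:7]1OCCO1`. As drawn, from left to right, this step is a propargylboration of an aldehyde, in which the far end of the triple bond takes the carbonyl carbon over a ring of six. On the left stand two molecules. One is a boronic ester, in which B7 carries the methylene carbon C4 and two oxygens, and C4 is joined to C8, one end of the carbon-carbon triple bond C1-C8. C1, the other end of that triple bond, carries a cyclopropyl ring. The boron belongs to a five-membered ring, built from two oxygens and two methylene carbons besides the boron itself. The other molecule is acetaldehyde, whose carbonyl carbon C3 bears a methyl group and a hydrogen and is double-bonded to O6. On the right stands one molecule, an allene that carries a borate ester through oxygen. C4 is a terminal methylene on this side, and C8-C4 rises to a double bond. C1-C8 is drawn as a double bond here, where the left side has a triple bond. O6-C3 drops to a single bond. C3 is a stereocentre in the product, with its methyl group, its hydrogen, O6 and C1 around it. B7 carries three oxygens: O6 and the two of its ring. Each reaction energy is taken between the separate, relaxed molecules of the two sides; electronic energies in the gas phase are used throughout; the two levels differ in how the energy is computed, not in the structures: the geometries are those of B3LYP-D3(BJ)/def2-SVP. From B3LYP-D3(BJ)/def2-SVP to ωB97M-V/def2-TZVP this step's reaction energy goes from -43.7 kcal/mol to -40.5 kcal/mol; that is a shift of +3.2 kcal/mol. In this class, with 48 steps counted, shifts run from +2.8 kcal/mol to +4.7 kcal/mol in eight cases of ten, with a median of +3.6 kcal/mol; among those counted, this step lies inside that span. As to a further step of the class, add 3.6 kcal/mol to its reaction energy at B3LYP-D3(BJ)/def2-SVP to estimate the one at ωB97M-V/def2-TZVP, with a margin of 1.1 kcal/mol, that span's farthest reach from its median; what the margin covers is the shift's spread among the counted steps, not the error of either level. For this step the rule yields -43.7 kcal/mol plus 3.6 kcal/mol, that is -40.1 kcal/mol, where ωB97M-V/def2-TZVP gives -40.5 kcal/mol, 0.4 kcal/mol away, inside the margin; without the median shift the two values lie 3.2 kcal/mol apart.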